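`[N-:4]=[N+:2]=[O:5].C[Si](C)(C)[C:1]#[CH:7]`

In the alkyne, C1 carries a trimethylsilyl group and C7 carries one hydrogen, and these two carbons share a triple bond. The reaction as drawn is `[N-:4]=[N+:2]=[O:5].C[Si](C)(C)[C:1]#[CH:7]>>C[Si](C)(C)[c:1]1[o:5][n:2][n:4][cH:7]1`. The step drawn here, read from left to right, is a 1,3-dipolar cycloaddition of nitrous oxide to an alkyne. Nitrous oxide is a chain of three atoms, N4, N2 and O5, joined by two double bonds, with a formal positive charge on the central N2 and a formal negative charge on the terminal N4. The product is a five-membered ring with the atoms in the order O5, N2, N4, C7, C1. Two bonds are new on the product side: O5-C1 joins the oxygen to the carbon bearing the trimethylsilyl group, and N4-C7 joins the terminal nitrogen to the carbon bearing hydrogen. O5-N2 drops to a single bond, and C1-C7 is a double bond in the ring when it is drawn with localised bonds. No ring atom carries a formal charge. A reaction energy is the difference between the separate, relaxed molecules of the two sides; all energies are electronic energies in the gas phase; both levels are run on one set of geometries, from B3LYP-D3(BJ)/def2-SVP. This step's reaction energy reads -40.8 kcal/mol at B3LYP-D3(BJ)/def2-SVP and -35.1 kcal/mol at B3LYP-D3(BJ)/def2-TZVP: the reaction energy shifts by +5.7 kcal/mol. Among the 119 steps counted for this class, the median shift is +5.8 kcal/mol, with eight of ten between +5.3 kcal/mol and +6.3 kcal/mol; this step is among those counted and lies inside that span. For a further step of this class, add 5.8 kcal/mol to its reaction energy at B3LYP-D3(BJ)/def2-SVP to estimate the one at B3LYP-D3(BJ)/def2-TZVP, give or take 0.5 kcal/mol, that span's farthest reach from its median; what the margin covers is the shift's spread among the counted steps, not the error of either level. Worked on this step, -40.8 kcal/mol plus 5.8 kcal/mol makes -35.0 kcal/mol; the value computed at B3LYP-D3(BJ)/def2-TZVP is -35.1 kcal/mol, a gap of 0.1 kcal/mol, inside the margin; if the 5.8 kcal/mol is left out, the gap comes to 5.7 kcal/mol.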